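The ring in which the bonds change holds five atoms at the saddle point, and the reaction as drawn shows which ones: `CC[CH:4]=[N+:6]=[N-:2].C[C:7](C)=[CH2:8]>>CC[C@H:4]1[N:6]=[N:2][CH2:8][C:7]1(C)C`. Start on the left. `CC[CH:4]=[N+:6]=[N-:2]` is a diazo compound, with a chain of three atoms running C4, N6, N2. C4 carries an ethyl group and one hydrogen, N6 bears the formal plus and N2 bears the formal minus. `[CH2:8]=[C:7](C)C` is an alkene whose double bond joins C7, which carries two methyl groups, to C8, a methylene end. Three atoms of the ring come from the diazo compound and two come from the alkene.

Now follow the ends of each chain. C4-C7 forms, and this joins the carbon with the ethyl group to the carbon with the two methyl groups. N2-C8 forms, and this joins the end nitrogen to the methylene end. So two bonds form. C7-C8 drops to a single bond, and C4-N6 drops to a single bond. N6-N2 is drawn double on both sides of the arrow, and the formal plus and minus are gone on the right.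

Walk round the product `CC[C@H:4]1[N:6]=[N:2][CH2:8][C:7]1(C)C`: C4, N6, N2, C8, C7 and back to C4, a five-membered ring with a nitrogen-nitrogen double bond in it. C7 now has two methyl groups and two ring bonds, and no hydrogen stands on it. C4 keeps its ethyl group and its hydrogen and is now a stereocentre, drawn as one configuration. C8 remains a methylene, now lying between N2 and C7. Every atom of both molecules ends up in this ring or on it, and nothing is given off.

How high is the barrier to this ring closure?

No structure was relaxed in a solvent: each number there rests on single points at the gas-phase geometries and is set against the gas phase; energies are electronic, at B3LYP-D3(BJ)/def2-SVP, the barrier counted from the complex of the two partners; 0.5 kcal/mol or less counts as about the same. For this addition the calculation finds a barrier of 19.4 kcal/mol in the gas phase. Acetonitrile leaves the barrier unchanged to the tenth of a kcal/mol in the conductor-like model and lowers it by 0.2 kcal/mol in SMD: both count as about the same as in the gas phase. Toluene leaves the barrier unchanged to the tenth of a kcal/mol in the conductor-like model and leaves it unchanged to the tenth of a kcal/mol in SMD: both count as about the same as in the gas phase. Between the two solvents in the conductor-like model the barrier differs by 0.0 kcal/mol, which counts as about the same. By charge is meant the IAO charge. The labelled atoms are C4, N6 and N2 of the diazo compound and C7 and C8 of the alkene: C4-C7 forms, N2-C8 forms, C4-N6 drops to a single bond, C7-C8 drops to a single bond, and N6-N2 is drawn double on both sides. Signs aside, the labelled atoms bear 0.33 e less charge at the transition state than at the reactant end of the path. In every 100 steps computed alike whose labelled atoms bear over 0.10 e less charge, signs aside, at the transition state, acetonitrile in the conductor-like model lowers the barrier in 31, raises it in 33 and leaves it about the same in 36: this step belongs to the 36 with about the same barrier; in SMD acetonitrile leaves this step's barrier about the same.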